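Question: which bonds does this step change, and where does it stand in its class?

In the drawing `C[S@:8](=[O:1])[CH2:7]/[CH:4]=[CH:2]/C(F)(F)F>>C[S:8][O:1][C@H:2](C(F)(F)F)[CH:4]=[CH2:7]`, the sulfur S8 carries a methyl group, the oxygen O1 and the methylene carbon C7, and the alkene carbon C2 carries a trifluoromethyl group and one hydrogen.

The step drawn here, read from left to right, is a [2,3]-sigmatropic rearrangement of an allylic sulfoxide or selenoxide (the Mislow-Evans type).

The left-hand molecule is an allylic sulfoxide with its stereocentre at S8, where O1 is drawn doubly bonded. Its methylene carbon C7 is bonded to C4, and C4 and C2 share a double bond drawn trans. The right-hand molecule is an open chain with its stereocentre at C2, which bears O1 and C4 as well as the trifluoromethyl group. In that molecule S8 is bonded to O1 and to the methyl group alone, and C4 and C7 make up a vinyl group with C7 as its methylene end. On the product side C2-O1 forms, and C7-S8 breaks. C2-C4 drops to a single bond, C4-C7 rises to a double bond, and S8-O1 drops to a single bond. The five atoms S8, O1, C2, C4 and C7 make up the ring of the transition state.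

Only the level of the energy changes: the geometries are those of B3LYP-D3(BJ)/def2-SVP; all energies are electronic energies in the gas phase; reaction energies are differences between the reactant and the product, each at its lowest located minimum. At M06-2X/def2-TZVP this step's reaction energy is 0.1 kcal/mol; at ωB97M-V/def2-TZVP it is 1.7 kcal/mol: the reaction energy shifts by +1.6 kcal/mol. In this class, with 139 steps counted, the median shift is +1.4 kcal/mol and eight of ten fall between 0.0 kcal/mol and +2.2 kcal/mol; among those counted, this step lies inside that span. With a further step of this class in hand, the reaction energy at ωB97M-V/def2-TZVP is estimated as the one at M06-2X/def2-TZVP plus 1.4 kcal/mol, usually to within 1.4 kcal/mol (how far the span above reaches from its median); such a margin covers the move from one level to the other and says nothing of the error left at the second. This step by the rule: 0.1 kcal/mol plus 1.4 kcal/mol comes to 1.5 kcal/mol; the value computed at ωB97M-V/def2-TZVP is 1.7 kcal/mol, 0.2 kcal/mol away, inside the margin.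

How often such an estimate holds was counted on some computed cases of the class; for further cases it may hold less often.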